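`CO[C:1]([CH:3]=[CH2:7])=[CH2:8].N#Cc1cccc([CH:9]=[O:4])c1`

Two bonds have to be made in this step, C8-C9 and C7-O4, and you can read both off the reaction as drawn: `CO[C:1]([CH:3]=[CH2:7])=[CH2:8].N#Cc1cccc([CH:9]=[O:4])c1>>CO[C:1]1=[CH:3][CH2:7][O:4][C@@H:9](c2cccc(C#N)c2)[CH2:8]1`. And which bonds have to be broken? Trace the atoms and you find that every old neighbour stays attached. What you see instead is a change of bond type: C9-O4 drops to a single bond, C8-C1 drops to a single bond, C3-C7 drops to a single bond, and C1-C3 rises to a double bond. C1 keeps its methoxy group, and C9 keeps its aryl ring with the cyano group. Follow the chain C1, C3, C7, O4, C9, C8 and back to C1, and you have the six-membered ring of the product.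

The step drawn here, read from left to right, is a hetero-Diels-Alder reaction of a diene with a heterodienophile.

Where does the geometry come from? The saddle point and the minima on both sides were optimised at B3LYP-D3(BJ)/def2-SVP, and at that saddle point the reacting atoms form a ring of six atoms, endo. Every other level you meet today is a single point on those same geometries. How high is the barrier, then? And how far does the number differ from level to level?

Before any number, the convention: what follows is electronic energy at B3LYP-D3(BJ)/def2-SVP in the gas phase, with each barrier counted from the separated molecules, wherever nothing else is named.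

Take the shifts ahead of the barriers, beginning with the first of two levels that share a basis set. With B3LYP-D3(BJ)/def2-SVP as the reference, M06-2X/6-311+G(d,p)//B3LYP-D3(BJ)/def2-SVP gives a barrier, counted from the separated molecules, that is 4.1 kcal/mol higher, in electronic energy in the gas phase. What if you keep that basis set and take the other functional? With B3LYP-D3(BJ)/def2-SVP as the reference, ωB97X-D/6-311+G(d,p)//B3LYP-D3(BJ)/def2-SVP gives a barrier, counted from the separated molecules, that is 4.1 kcal/mol higher, in electronic energy in the gas phase. Now keep that functional and swap the basis set. With B3LYP-D3(BJ)/def2-SVP as the reference, ωB97X-D/def2-TZVP//B3LYP-D3(BJ)/def2-SVP gives a barrier, counted from the separated molecules, that is 5.8 kcal/mol higher, in electronic energy in the gas phase. And with this basis set and one further functional? With B3LYP-D3(BJ)/def2-SVP as the reference, ωB97M-V/def2-TZVP//B3LYP-D3(BJ)/def2-SVP gives a barrier, counted from the separated molecules, that is 4.9 kcal/mol higher, in electronic energy in the gas phase.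

Now for the barriers themselves, in the same order, with the geometry's own level at the head of the line. The calculation finds a barrier that comes to 15.4 kcal/mol above the separated molecules, in electronic energy at B3LYP-D3(BJ)/def2-SVP in the gas phase. Next in line comes a barrier that comes to 19.5 kcal/mol above the separated molecules, in electronic energy at M06-2X/6-311+G(d,p)//B3LYP-D3(BJ)/def2-SVP in the gas phase. The third entry is a barrier that comes to 19.5 kcal/mol above the separated molecules, in electronic energy at ωB97X-D/6-311+G(d,p)//B3LYP-D3(BJ)/def2-SVP in the gas phase. Then you have a barrier that comes to 21.2 kcal/mol above the separated molecules, in electronic energy at ωB97X-D/def2-TZVP//B3LYP-D3(BJ)/def2-SVP in the gas phase. The line closes with a barrier that comes to 20.3 kcal/mol above the separated molecules, in electronic energy at ωB97M-V/def2-TZVP//B3LYP-D3(BJ)/def2-SVP in the gas phase.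

What about the two ends of the step, the separate reactants and the separate product? Run through the same five levels in the same order. You start from a -24.6 kcal/mol reaction energy between the separate, relaxed molecules of the two sides, in electronic energy at B3LYP-D3(BJ)/def2-SVP in the gas phase. Next in line stands a -27.1 kcal/mol reaction energy between the separate, relaxed molecules of the two sides, in electronic energy at M06-2X/6-311+G(d,p)//B3LYP-D3(BJ)/def2-SVP in the gas phase. The third entry is a -25.7 kcal/mol reaction energy between the separate, relaxed molecules of the two sides, in electronic energy at ωB97X-D/6-311+G(d,p)//B3LYP-D3(BJ)/def2-SVP in the gas phase. Then comes a -25.0 kcal/mol reaction energy between the separate, relaxed molecules of the two sides, in electronic energy at ωB97X-D/def2-TZVP//B3LYP-D3(BJ)/def2-SVP in the gas phase. The line closes with a -26.1 kcal/mol reaction energy between the separate, relaxed molecules of the two sides, in electronic energy at ωB97M-V/def2-TZVP//B3LYP-D3(BJ)/def2-SVP in the gas phase.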